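`C[Se@@:6](=[O:2])[CH2:8][CH2:9]c1ncco1`

H9-O2 has to be made, and H9-C9 and C8-Se6 have to be broken, in the reaction `C[Se@@:6](=[O:2])[CH2:8][CH2:9]c1ncco1>>C[Se:6][OH:2].c1coc([CH:9]=[CH2:8])n1`. The step drawn here, read from left to right, is a selenoxide syn elimination.

What does the reactant consist of? Its selenium atom, Se6, carries three groups as drawn: a methyl group, the oxygen O2 through a double bond, and the methylene carbon C8 of a two-carbon chain. Se6 is drawn with a defined configuration, and it is the one stereocentre of the molecule. The chain runs from C8 to C9, and C9 is a methylene carbon too, with H9 as one of its two hydrogens. C9 also bears an oxazole ring, a five-membered ring with one oxygen and one nitrogen, joined to the chain through the ring carbon that lies between those two heteroatoms.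

Which atoms take part in the change? Five of them: H9, O2, Se6, C8 and C9. The methyl group on Se6, the other hydrogen on C9, the two hydrogens on C8 and the oxazole ring stand outside the bonds that change. At the saddle point the reacting atoms form a ring of five atoms.

What happens to each bond? H9 passes from C9 to O2: H9-C9 breaks and H9-O2 forms. C8-Se6 breaks, and the chain parts from selenium. Se6-O2 drops to a single bond, and C9-C8 rises to a double bond.

What comes out? Two molecules. In one, Se6 now bears the methyl group and O2, and O2 bears the former H9. In the other, C9 and C8 make up a vinyl group on the oxazole ring, with C8 as its methylene end.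

Both barriers are electronic energies in the gas phase, counted from the reactant at its lowest located minimum, on geometries from B3LYP-D3(BJ)/def2-SVP. The barrier of this step: 15.3 kcal/mol at B3LYP-D3(BJ)/def2-SVP; 21.7 kcal/mol at ωB97M-V/def2-TZVP; the move, +6.4 kcal/mol. The 57 steps of its class computed alike show +7.7 kcal/mol in the median for that change, eight of ten between +6.2 kcal/mol and +8.8 kcal/mol: this step lies inside that span. The barrier at B3LYP-D3(BJ)/def2-SVP with the class's median added came within 1.5 kcal/mol of the barrier at ωB97M-V/def2-TZVP in eight of ten or more of these steps: allow for as much on a next step of the class. On this step itself 15.3 kcal/mol with the median added gives 23.0 kcal/mol, 1.3 kcal/mol from the 21.7 kcal/mol at ωB97M-V/def2-TZVP: within that allowance; with nothing added the two barriers lie 6.4 kcal/mol apart; this step is one of the 57 steps counted.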